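`N#C[C:3]#[N+:9][O-:8].O=C[C:1](Br)=[CH2:4]`

Let us start at the board with the ring. Five atoms carry the whole event: C3, N9 and O8 from the nitrile oxide `N#C[C:3]#[N+:9][O-:8]`, and C1 and C4 from the bromo enal `O=C[C:1](Br)=[CH2:4]`. At the transition state these five reacting atoms close up into a ring of five, with the enal's carbonyl group s-cis to the reacting double bond beside it.

Now we read the drawings. In the nitrile oxide C3 bears a cyano group and is triply bonded to N9, which carries the formal positive charge; O8 carries the negative one. In the alkene partner C1 holds the bromine and the formyl group, and C4 is the methylene end. The product `N#C[C:3]1=[N:9][O:8][CH2:4][C@@:1]1(Br)C=O` is a five-membered ring with C1 as a stereocentre. Two bonds form: C3-C1 is a new bond between carbons, and O8-C4 is a new bond from oxygen to the methylene carbon. As drawn, C3-N9 drops to a double bond and C1-C4 drops to a single bond.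

So we have our questions. Does the path pass through one stage or through several? Where on it does the transition state lie? And how do the two new bonds stand relative to one another there?

To follow any of this we need a measure of bonding: by bond order is meant the Wiberg bond order in the IAO basis. We also need a convention for energies: unless something else is named, an energy here is an electronic energy at B3LYP-D3(BJ)/def2-SVP in the gas phase, and a barrier is counted from the complex of the two partners.

On the overall shape, the path runs in one stage. We now walk along it from the reactant end, keeping our eyes on the two gaps between the partners, carbon to carbon and oxygen to carbon. In the calculation, 24% into the stretch of the path in which the bonds change, the electronic energy at B3LYP-D3(BJ)/def2-SVP in the gas phase stands at 15.3 kcal/mol above the complex of the two partners; C3-C1 is 2.37 Å long (bond order 0.16), O8-C4 is 2.26 Å long (0.19).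

Next we ask where the top is. According to the computed path, the transition state lies at 35% of the stretch of the path in which the bonds change, and judged by how far the bond changes have come, the transition state is early. What do the two new bonds look like right at that place? There, at the transition state, O8-C4 and C3-C1 are about equally far along.

How high is that top? The path's own level yields a 16.5 kcal/mol barrier in electronic energy above the complex of the two partners at B3LYP-D3(BJ)/def2-SVP in the gas phase. A single-point energy on the same geometry returns a 17.9 kcal/mol barrier in electronic energy above the complex of the two partners at ωB97M-V/def2-TZVP//B3LYP-D3(BJ)/def2-SVP in the gas phase.

Past the top, what remains to look at is the ring on its way to the product: the same two distances, the same two bond orders, and where the energy stands against our zero. On the product side of the path, 75% into the stretch of the path in which the bonds change, the electronic energy at B3LYP-D3(BJ)/def2-SVP in the gas phase stands at 5.0 kcal/mol below the complex of the two partners; C3-C1 is 1.80 Å long (bond order 0.77), O8-C4 is 1.81 Å long (0.71).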